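I begin with the drawing: `CCC[S@:7]([CH2:3][C:6](C)=[CH2:1])=[N:8]C(C)=O>>CCC[S:7][N:8](C(C)=O)[CH2:1][C:6](C)=[CH2:3]`. Sulfur S7 carries a propyl chain, the methylene C3, and a double bond to N8. N8 bears an acetyl group. C3 is joined to C6, and C6 carries a methyl group and a double bond to the terminal methylene C1. In the product, N8 holds C1, S7 and the acetyl group, and S7 keeps its propyl chain. So C1-N8 forms and C3-S7 breaks. C6-C3 rises to a double bond, and C1-C6 and S7-N8 each drop to a single bond.

As drawn, from left to right, this step is a [2,3] rearrangement of an allyl sulfilimine to an N-allyl sulfenamide.

Now I fix what the energies stand on. The saddle point and the minima on both sides were optimised at B3LYP-D3(BJ)/def2-SVP. Every other level is a single point on those geometries. Two questions are open. What does each other level do to the barrier? How high is the barrier at each level?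

I settle the convention next. Unless something else is named, barriers are counted from the reactant at its lowest located minimum and given in electronic energy, in the gas phase, at B3LYP-D3(BJ)/def2-SVP.

I start with the shifts. I stay with the functional of the geometries and change the basis set. Set against B3LYP-D3(BJ)/def2-SVP, B3LYP-D3(BJ)/def2-TZVP//B3LYP-D3(BJ)/def2-SVP raises the barrier, counted from the reactant at its lowest located minimum, by 4.5 kcal/mol; both barriers are in electronic energy in the gas phase.

Now I take a second functional, in two basis sets. Set against B3LYP-D3(BJ)/def2-SVP, M06-2X/6-31G(d)//B3LYP-D3(BJ)/def2-SVP raises the barrier, counted from the reactant at its lowest located minimum, by 6.1 kcal/mol; both barriers are in electronic energy in the gas phase. I move to its second basis set. Set against B3LYP-D3(BJ)/def2-SVP, M06-2X/def2-TZVP//B3LYP-D3(BJ)/def2-SVP raises the barrier, counted from the reactant at its lowest located minimum, by 10.4 kcal/mol; both barriers are in electronic energy in the gas phase.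

Two further functionals remain, both in that same basis set. Set against B3LYP-D3(BJ)/def2-SVP, PBE0-D3(BJ)/def2-TZVP//B3LYP-D3(BJ)/def2-SVP raises the barrier, counted from the reactant at its lowest located minimum, by 8.8 kcal/mol; both barriers are in electronic energy in the gas phase. I go on to the remaining one. Set against B3LYP-D3(BJ)/def2-SVP, ωB97X-D/def2-TZVP//B3LYP-D3(BJ)/def2-SVP raises the barrier, counted from the reactant at its lowest located minimum, by 11.7 kcal/mol; both barriers are in electronic energy in the gas phase.

With the shifts done, I write down the barriers themselves, in the same order. The barrier in electronic energy above the reactant at its lowest located minimum in the gas phase, always with the saddle point and the minima on both sides as optimised at B3LYP-D3(BJ)/def2-SVP, comes to 14.1 kcal/mol at B3LYP-D3(BJ)/def2-SVP, 18.6 kcal/mol at B3LYP-D3(BJ)/def2-TZVP, 20.2 kcal/mol at M06-2X/6-31G(d), 24.5 kcal/mol at M06-2X/def2-TZVP, 22.9 kcal/mol at PBE0-D3(BJ)/def2-TZVP and 25.8 kcal/mol at ωB97X-D/def2-TZVP.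

One more question: how far does the energy of the whole step differ from level to level? I begin at the level of the geometries, with a -27.2 kcal/mol reaction energy at B3LYP-D3(BJ)/def2-SVP in the gas phase, in electronic energy, between the reactant and the product, each at its lowest located minimum. Its companion in the same functional is a -18.5 kcal/mol reaction energy at B3LYP-D3(BJ)/def2-TZVP//B3LYP-D3(BJ)/def2-SVP in the gas phase, in electronic energy, between the reactant and the product, each at its lowest located minimum. The second functional brings a -28.5 kcal/mol reaction energy at M06-2X/6-31G(d)//B3LYP-D3(BJ)/def2-SVP in the gas phase, in electronic energy, between the reactant and the product, each at its lowest located minimum, and then a -21.7 kcal/mol reaction energy at M06-2X/def2-TZVP//B3LYP-D3(BJ)/def2-SVP in the gas phase, in electronic energy, between the reactant and the product, each at its lowest located minimum. The remaining two levels give a -17.9 kcal/mol reaction energy at PBE0-D3(BJ)/def2-TZVP//B3LYP-D3(BJ)/def2-SVP in the gas phase, in electronic energy, between the reactant and the product, each at its lowest located minimum and a -20.9 kcal/mol reaction energy at ωB97X-D/def2-TZVP//B3LYP-D3(BJ)/def2-SVP in the gas phase, in electronic energy, between the reactant and the product, each at its lowest located minimum.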